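At the reactant end of the path, every bond is still the one drawn in the two reactants, and the reaction as drawn is `CC/[CH:8]=[N+:9](\C)[CH2-:3].C/[CH:5]=[CH:6]/C>>CC[C@@H:8]1[N:9](C)[CH2:3][C@H:6](C)[C@H:5]1C`. The first reactant, `CC/[CH:8]=[N+:9](\C)[CH2-:3]`, has a chain of three atoms, C8, N9 and C3. C8 carries an ethyl group and one hydrogen and is drawn with a double bond to N9. N9 carries a methyl group and a formal positive charge. C3 is a methylene end, drawn with a single bond to N9 and a formal negative charge. The second reactant, `C/[CH:5]=[CH:6]/C`, has a double bond between C5 and C6, and each of these two atoms carries one methyl group. As drawn, from left to right, this step is a 1,3-dipolar cycloaddition of an azomethine ylide to an alkene.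

Comparing the two sides of the drawing gives the bonds to follow. C8-C5 forms and C3-C6 forms, so two new bonds join the reactants. C5-C6 drops to a single bond, and C8-N9 drops to a single bond. The drawn product, `CC[C@@H:8]1[N:9](C)[CH2:3][C@H:6](C)[C@H:5]1C`, has a five-membered ring in which N9 is bonded to C8 and C3, C8 to C5, C5 to C6 and C6 to C3. It carries no formal charges, and C8, C5 and C6 are drawn as stereocentres. The ethyl group on C8, the methyl group on N9 and the methyl groups on C5 and C6 all remain in place.

What stays open is where on the path these changes take place and what they cost in energy. Throughout what comes next, unless something else is named, an energy here is an electronic energy at B3LYP-D3(BJ)/def2-SVP in the gas phase and a barrier is counted from the complex of the two partners. In the same way, by bond order is meant the Wiberg bond order in the IAO basis. The path runs in two stages through a single transition state, with no minimum between them.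

Where along the stretch of changing bonds does the transition state lie? 29% of the stretch of the path in which the bonds change lies before the transition state. How high does it stand? The calculation gives a barrier of 2.5 kcal/mol in electronic energy above the complex of the two partners at B3LYP-D3(BJ)/def2-SVP in the gas phase. Beside it stands a barrier of 4.0 kcal/mol in electronic energy above the complex of the two partners at ωB97M-V/def2-TZVP//B3LYP-D3(BJ)/def2-SVP in the gas phase. How much of their change in bond order have the two forming bonds gone through at this saddle point? At the transition state the two forming bonds stand, on average, at 21% of their change in bond order; under 40% counts as early and over 60% as late, so it is early; the per cent of the stretch measures something else, the place on the way.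

Which lengths and bond orders do C8-C5 and C3-C6 have at the middle of the stretch? 51% of the way along the stretch of the path in which the bonds change, the electronic energy at B3LYP-D3(BJ)/def2-SVP in the gas phase lies 2.1 kcal/mol below the complex of the two partners; C8-C5 measures 2.29 Å (bond order 0.47), C3-C6 measures 2.22 Å (0.51). Which values do the same two bonds reach near its close? 98% of the way along that stretch, the energy lies at -46.3 kcal/mol; C8-C5 measures 1.79 Å (bond order 0.88), C3-C6 measures 1.63 Å (0.94). From the point at 98% of that stretch the energy has 14.8 kcal/mol yet to fall to the minimum at the product end of the path. The step has a -61.1 kcal/mol reaction energy in electronic energy between the minima at the two ends of the path at B3LYP-D3(BJ)/def2-SVP in the gas phase. For steps much like this one the more reliable ωB97M-V/def2-TZVP puts the reaction energy about 7 kcal/mol lower than B3LYP-D3(BJ)/def2-SVP does, which would make it about -68 kcal/mol for this step.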